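`Fc1cccc([C:3]2=[C:6](C(F)(F)F)[C@@H:8]3CC[C@H:7]2[C:2]3=[O:1])c1>>[O+:1]#[C-:2].Fc1cccc([C:3]2=[CH:7]CC[CH:8]=[C:6]2C(F)(F)F)c1`

`FC(F)(F)[C:6]1=[C:3](c2ccco2)[C@H:7]2CC[C@@H:8]1[C:2]2=[O:1]>>[O+:1]#[C-:2].FC(F)(F)[C:6]1=[CH:8]CC[CH:7]=[C:3]1c1ccco1`

The two reactions drawn here belong to one class: read from left to right, each is a cheletropic loss of carbon monoxide from a cyclic ketone to a diene.

What stays the same in the 3-fluorophenyl member and the 2-furyl member is the bridged ketone frame. The carbonyl carbon C2, double-bonded to O1, forms a one-atom bridge between the two bridgehead carbons, C7 and C8. Two plain methylene groups link C7 and C8 on one side. On the other side stand the alkene carbons C3 and C6, with C3 bonded to C7 and C6 bonded to C8. Both members carry a trifluoromethyl group on C6. Ignore the ketone bridge for a moment and the frame is a six-membered carbon ring.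

Two bonds break, C7-C2 and C8-C2, and C2 leaves with O1 as carbon monoxide, C2-O1 rising to a triple bond. In the ring left behind, C7-C3 rises to a double bond, C6-C8 rises to a double bond, and C3-C6 drops to a single bond.

The one group that changes is the one on C3: a fluorine-bearing benzene ring in the 3-fluorophenyl member, a furan ring in the 2-furyl member. Either ring stands directly on C3, an atom that keeps all its neighbours while both of its ring bonds change. C3 is also bonded to C7, one end of a breaking bond.

Each reaction gives carbon monoxide and a cyclohexadiene that still carries both substituents.

Every barrier below is an electronic energy in the gas phase; which barrier is the lower is said only for gaps over 1.0 kcal/mol; one set of geometries, from B3LYP-D3(BJ)/def2-SVP, serves both levels; both members' barriers are counted from the reactant at its lowest located minimum.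

At M06-2X/def2-TZVP one finds a barrier of 35.3 kcal/mol for the 3-fluorophenyl member and of 36.8 kcal/mol for the 2-furyl member; between the two lies a gap of 1.5 kcal/mol, the 3-fluorophenyl member being the lower.

At ωB97M-V/def2-TZVP the calculation gives 37.8 kcal/mol for the 3-fluorophenyl member and 39.6 kcal/mol for the 2-furyl member; the gap is 1.8 kcal/mol, and the lower barrier is the 3-fluorophenyl member's.

Between M06-2X/def2-TZVP and ωB97M-V/def2-TZVP the two barriers move by +2.5 kcal/mol (the 3-fluorophenyl member) and +2.8 kcal/mol (the 2-furyl member); taken as the 2-furyl member's barrier less the 3-fluorophenyl member's, the gap is +1.5 kcal/mol at M06-2X/def2-TZVP and +1.8 kcal/mol at ωB97M-V/def2-TZVP, a move of 0.3 kcal/mol.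

Among 320 counted pairs that 264 reactions of the class form, the sizes of the moves have these medians: 2.4 kcal/mol for a barrier, 0.2 kcal/mol for a gap; for eight of ten gaps the move is 0.4 kcal/mol or less; where the gap is called at M06-2X/def2-TZVP, in 144 pairs, the order holds at ωB97M-V/def2-TZVP in 123, turns in none and is too close to call in 21; this pair is one of those counted.

When a further pair of the class is taken up, the gap at ωB97M-V/def2-TZVP is estimated as the gap at M06-2X/def2-TZVP, plus or minus 0.4 kcal/mol in eight cases of ten; against a gap's 0.2 kcal/mol, a barrier's own median move is 2.4 kcal/mol: twice as much or more; what is counted is what the change of level does to a pair's gap, not the error of either level.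

This pair's gap moves by 0.3 kcal/mol, within the allowance of 0.4 kcal/mol; the 3-fluorophenyl member has the lower barrier at M06-2X/def2-TZVP and at ωB97M-V/def2-TZVP alike: the order holds.

How often such an estimate holds was counted on some computed cases of the class; for further cases it may hold less often.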